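Start with the drawing: `c1ccc(-c2cc[c:9]([N:2]=[N+:5]=[N-:3])[n:4]c2)cc1>>c1ccc(-c2cc[c:9]3[n:2][n:5][n:3][n:4]3c2)cc1`. What sits at the reacting atoms? C9 carries the azide group, the chain N2, N5, N3, and N4, the ring nitrogen, stands right beside C9. The phenyl group sits on the same six-membered ring, on a carbon two bonds along from N4. The new bond is N4-N3, so a five-membered ring closes through C9, N2, N5, N3 and N4.

As drawn, from left to right, this step is an azide-tetrazole ring closure.

What would you expect from the structures alone? The forecaster reasoned that the azide chain would have to bend considerably. It argued that the lone pair on N4 would have to push toward a weakly electrophilic nitrogen. The forecaster expected the reacting atoms to start close together, with that lone pair well placed. It expected the phenyl group to act mostly as a spectator. For the overall energy, the forecaster thought the new bond and the new ring would pay off, but it expected the six-membered ring to give some of that back. It thought these effects would nearly cancel and that the product would end below the reactant.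

So how high is the climb? Energies are given in electronic energy at ωB97M-V/def2-TZVP//B3LYP-D3(BJ)/def2-SVP in the gas phase, unless something else is named, and a barrier is counted from the reactant at its lowest located minimum. The calculation gives a barrier of 20.1 kcal/mol in electronic energy above the reactant at its lowest located minimum at ωB97M-V/def2-TZVP//B3LYP-D3(BJ)/def2-SVP in the gas phase. The blind forecast of 23.0 kcal/mol for the barrier in electronic energy above the reactant at its lowest located minimum at ωB97M-V/def2-TZVP//B3LYP-D3(BJ)/def2-SVP in the gas phase came out 2.9 kcal/mol too high.

Now go through the kinds of energy. Zero-point energy is the vibrational energy that a molecule keeps even at absolute zero. With that term included, you have a barrier of 19.6 kcal/mol in electronic energy with zero-point energy above the reactant at its lowest located minimum at ωB97M-V/def2-TZVP//B3LYP-D3(BJ)/def2-SVP in the gas phase. Enthalpy brings a barrier of 19.0 kcal/mol in enthalpy above the reactant at its lowest located minimum at ωB97M-V/def2-TZVP//B3LYP-D3(BJ)/def2-SVP in the gas phase. Free energy brings a barrier of 20.5 kcal/mol in free energy (harmonic, 1 atm) above the reactant at its lowest located minimum at ωB97M-V/def2-TZVP//B3LYP-D3(BJ)/def2-SVP in the gas phase. Treat the low modes differently and you meet a barrier of 20.3 kcal/mol in free energy (low modes after Grimme, 1 atm) above the reactant at its lowest located minimum at ωB97M-V/def2-TZVP//B3LYP-D3(BJ)/def2-SVP in the gas phase. Change the standard state and you meet a barrier of 20.5 kcal/mol in free energy (harmonic, 1 M) above the reactant at its lowest located minimum at ωB97M-V/def2-TZVP//B3LYP-D3(BJ)/def2-SVP in the gas phase. Make both changes and you meet a barrier of 20.3 kcal/mol in free energy (low modes after Grimme, 1 M) above the reactant at its lowest located minimum at ωB97M-V/def2-TZVP//B3LYP-D3(BJ)/def2-SVP in the gas phase.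

From where do you count? A second zero sits on the path itself, with a barrier of 20.1 kcal/mol in electronic energy above the minimum at the reactant end of the path at ωB97M-V/def2-TZVP//B3LYP-D3(BJ)/def2-SVP in the gas phase.

Where does the step lead? You find a reaction energy in electronic energy between the minima at the two ends of the path at B3LYP-D3(BJ)/def2-SVP in the gas phase that comes to 1.5 kcal/mol. You also find a reaction energy in electronic energy between the minima at the two ends of the path at ωB97M-V/def2-TZVP//B3LYP-D3(BJ)/def2-SVP in the gas phase that comes to -4.4 kcal/mol. The calculation adds a reaction energy in electronic energy between the separate, relaxed molecules of the two sides at ωB97M-V/def2-TZVP//B3LYP-D3(BJ)/def2-SVP in the gas phase that comes to -4.4 kcal/mol. The blind forecast of -4.0 kcal/mol for the reaction energy in electronic energy between the separate, relaxed molecules of the two sides at ωB97M-V/def2-TZVP//B3LYP-D3(BJ)/def2-SVP in the gas phase came out 0.4 kcal/mol too high, which counts as a hit.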